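Take the drawing as it stands: `COC(=O)C1(C(=O)OC)CC[C:2](=[O+:3][O-:4])[CH2:5]C1>>COC(=O)C1(C(=O)OC)CC[C:2]([O:3][OH:4])=[CH:5]C1`. On the left, C2 carries O3 through a double bond, and O3 carries O4; O3 has the formal plus charge and O4 the formal minus. C5 is the ring methylene next to C2, and H5 sits on it. The ring has six carbons. Two methyl ester groups share a single ring carbon, which is bonded to neither C2 nor C5. On the right, the former H5 sits on O4, and C2 and C5 are joined by a double bond. So H5-C5 breaks and H5-O4 forms. C5-C2 rises to a double bond, and C2-O3 drops to a single bond.

As drawn, from left to right, this step is a 1,4-shift of a hydrogen from the syn alkyl group of a carbonyl oxide to its end oxygen.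

A chemist planning around this step wants one figure for the climb. How high is it? How far does that figure move with the kind of energy quoted, and how far with the method?

To set the ground, energies are given in electronic energy at ωB97M-V/def2-TZVP//B3LYP-D3(BJ)/def2-SVP in the gas phase and a barrier is counted from the minimum at the reactant end of the path, unless something else is named. The calculation places this step at a barrier of 14.7 kcal/mol above the minimum at the reactant end of the path, in electronic energy at ωB97M-V/def2-TZVP//B3LYP-D3(BJ)/def2-SVP in the gas phase.

Now the kinds of energy, one at a time. Zero-point energy comes in first, as a barrier of 11.9 kcal/mol above the minimum at the reactant end of the path, in electronic energy with zero-point energy at ωB97M-V/def2-TZVP//B3LYP-D3(BJ)/def2-SVP in the gas phase. Seen from the geometry's own method, at B3LYP-D3(BJ)/def2-SVP in the gas phase, electronic energy with zero-point energy in place of electronic energy lowers the barrier, counted from the minimum at the reactant end of the path, by 2.8 kcal/mol. Enthalpy is the next entry, with a barrier of 11.7 kcal/mol above the minimum at the reactant end of the path, in enthalpy at ωB97M-V/def2-TZVP//B3LYP-D3(BJ)/def2-SVP in the gas phase. The same comparison runs as follows for this kind: at B3LYP-D3(BJ)/def2-SVP in the gas phase, enthalpy in place of electronic energy lowers the barrier, counted from the minimum at the reactant end of the path, by 3.0 kcal/mol. Free energy brings a barrier of 12.4 kcal/mol above the minimum at the reactant end of the path, in free energy (harmonic, 1 atm) at ωB97M-V/def2-TZVP//B3LYP-D3(BJ)/def2-SVP in the gas phase. Its shift is also on record: at B3LYP-D3(BJ)/def2-SVP in the gas phase, free energy (harmonic, 1 atm) in place of electronic energy lowers the barrier, counted from the minimum at the reactant end of the path, by 2.3 kcal/mol.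

Soft vibrations get a separate treatment. Low modes after Grimme means that the entropy of each vibration is placed between that of a harmonic oscillator and that of a free rotor, nearer the rotor the softer the vibration, while zero-point energy and enthalpy stay harmonic. That treatment gives a barrier of 12.3 kcal/mol above the minimum at the reactant end of the path, in free energy (low modes after Grimme, 1 atm) at ωB97M-V/def2-TZVP//B3LYP-D3(BJ)/def2-SVP in the gas phase. The standard state comes last. The harmonic route then gives a barrier of 12.4 kcal/mol above the minimum at the reactant end of the path, in free energy (harmonic, 1 M) at ωB97M-V/def2-TZVP//B3LYP-D3(BJ)/def2-SVP in the gas phase. The route with soft vibrations treated as above arrives at a barrier of 12.3 kcal/mol above the minimum at the reactant end of the path, in free energy (low modes after Grimme, 1 M) at ωB97M-V/def2-TZVP//B3LYP-D3(BJ)/def2-SVP in the gas phase.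

Now for the method. Keeping the structures of the saddle point and of the minima on both sides as B3LYP-D3(BJ)/def2-SVP gave them, the barrier in electronic energy above the minimum at the reactant end of the path in the gas phase is 15.1 kcal/mol at B3LYP-D3(BJ)/def2-SVP, 17.6 kcal/mol at B3LYP-D3(BJ)/6-31G(d), 16.3 kcal/mol at M06-2X/6-311+G(d,p), 13.2 kcal/mol at PBE0-D3(BJ)/def2-SVP and 14.7 kcal/mol at ωB97M-V/def2-TZVP. Taken one at a time, in electronic energy in the gas phase, the change from B3LYP-D3(BJ)/def2-SVP to B3LYP-D3(BJ)/6-31G(d)//B3LYP-D3(BJ)/def2-SVP raises the barrier, counted from the minimum at the reactant end of the path, by 2.5 kcal/mol. For the second comparison, in electronic energy in the gas phase, the change from B3LYP-D3(BJ)/def2-SVP to M06-2X/6-311+G(d,p)//B3LYP-D3(BJ)/def2-SVP raises the barrier, counted from the minimum at the reactant end of the path, by 1.2 kcal/mol. For the third, in electronic energy in the gas phase, the change from B3LYP-D3(BJ)/def2-SVP to PBE0-D3(BJ)/def2-SVP//B3LYP-D3(BJ)/def2-SVP lowers the barrier, counted from the minimum at the reactant end of the path, by 1.9 kcal/mol.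

Where does the path end? The step has a reaction energy of -18.3 kcal/mol between the minima at the two ends of the path, in electronic energy at B3LYP-D3(BJ)/def2-SVP in the gas phase. The calculation finds a reaction energy of -21.0 kcal/mol between the minima at the two ends of the path, in electronic energy at ωB97M-V/def2-TZVP//B3LYP-D3(BJ)/def2-SVP in the gas phase.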